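Student: Here is the step, `c1ccc(/[CH:9]=[CH:8]\[CH2:3][O:5][C:2]#[N:4])nc1>>c1ccc([C@@H:9]([N:4]=[C:2]=[O:5])[CH:8]=[CH2:3])nc1`. What happens in it, how high is its barrier, and how far have the changing bonds come at the top?

Tutor: The forecaster pictured C9, C8, C3, O5, C2 and N4 in one cyclic transition structure. As drawn, from left to right, this step is a [3,3]-sigmatropic rearrangement of an allylic cyanate or thiocyanate to an isocyanate or isothiocyanate.

Let us read the drawing patiently. In the reactant a pyridine ring carries C9, and C9 is double-bonded to C8. C8 is joined to C3, and C3 carries O5, which holds the cyano group made of C2 and N4. In the product N4 stands on C9, and the double bond joins C8 and C3. So N4-C9 forms and O5-C3 breaks. C8-C9 drops to a single bond and C3-C8 rises to a double bond. At the other end of the ring of atoms, N4-C2 drops to a double bond and C2-O5 rises to a double bond.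

Now the forecaster's reasoning. The forecaster reasoned that the pyridine ring on C9 would lose its conjugation with the double bond. It reasoned that this loss would count against the step. It argued that the same ring should stabilize partial positive or radical character at C9. It expected O5-C3 to loosen ahead of N4-C9 being made, and it guessed a distance for each of these two bonds at the transition state. The forecaster reasoned that a much more stable isocyanate should make the step intrinsically easy. It judged that the lost conjugation and the stabilized C9 would pull in opposite directions, and it guessed a barrier from them. The forecaster concluded that the transition state would be central, because both bonds should be partly made and broken to similar degrees.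

Now to the computed structures, beginning with the bond that breaks. O5-C3 starts from an O5-C3 distance of 1.48 Å at the reactant end of the path, and the optimised saddle point has an O5-C3 distance of 2.08 Å at the transition state. The forecast of 1.95 Å for O5-C3 turned out 0.13 Å too short, which counts as a hit.

The new bond ends at an N4-C9 distance of 1.43 Å at the product end of the path, and the saddle point has an N4-C9 distance of 2.47 Å at the transition state. The forecast of 2.25 Å for N4-C9 turned out 0.22 Å too short.

The structure at the top carries a single imaginary frequency of 267i cm-1.

Your question about the bonds needs a definition: the charges are IAO charges and the bond orders are of Wiberg's kind, in the IAO basis, at B3LYP-D3(BJ)/def2-SVP. The two bonds that form and break stand at a bond order of 0.16 for N4-C9 at the transition state and a bond order of 0.31 for O5-C3. The cyano end of the ring has a bond order of 1.53 for C2-O5 and a bond order of 2.37 for N4-C2. The carbon chain has a bond order of 1.43 for C3-C8 and a bond order of 1.49 for C8-C9. Put as progress, N4-C9 has made 15% of its change in bond order, and O5-C3 has made 63% of its change in bond order. These bonds are thus further apart in their progress than the forecaster's guess of similar degrees implied. On average the two forming and breaking bonds stand at 39% of their change in bond order, with a synchronicity of 0.39 at the transition state. The blind forecast that the transition state would be central does not hold: this is an early transition state.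

At the transition state, O5-C3 is further along than N4-C9, and the path has a single stage. Across the saddle point, O5-C3 makes up 62% of the stretching of the two forming and breaking bonds in the imaginary mode, and N4-C9 makes up 38% of the stretching of the two forming and breaking bonds in the imaginary mode.

The charges on O5 and N4 come next. The two atoms begin with O5 with a charge of -0.29 e at the reactant end of the path and N4 with a charge of -0.33 e. The pair then stands as O5 with a charge of -0.38 e at the transition state and N4 with a charge of -0.42 e.

That leaves the energies, and a word on how they are counted: what follows is electronic energy with zero-point energy at ωB97M-V/def2-TZVP on geometries from B3LYP-D3(BJ)/def2-SVP in the gas phase, with each barrier counted from the minimum at the reactant end of the path, wherever nothing else is named. The step as a whole comes to a -26.7 kcal/mol reaction energy in electronic energy with zero-point energy between the minima at the two ends of the path at ωB97M-V/def2-TZVP//B3LYP-D3(BJ)/def2-SVP in the gas phase.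

For a change of surroundings, at B3LYP-D3(BJ)/def2-SVP, in electronic energy, the SMD (solvation model based on density) continuum model of acetonitrile in place of the gas phase lowers the barrier, counted from the reactant at its lowest located minimum, by 1.9 kcal/mol. Likewise, at B3LYP-D3(BJ)/def2-SVP, in electronic energy, the SMD (solvation model based on density) continuum model of toluene in place of the gas phase moves the barrier, counted from the reactant at its lowest located minimum, by 0.7 kcal/mol: the two values count as about the same.

Then the height of the barrier itself: one set of structures, the saddle point and the minima on both sides as optimised at B3LYP-D3(BJ)/def2-SVP, gives a barrier in electronic energy with zero-point energy above the minimum at the reactant end of the path in the gas phase of 13.3 kcal/mol at B3LYP-D3(BJ)/def2-SVP, 22.1 kcal/mol at M06-2X/6-31G(d), 14.5 kcal/mol at PBE0-D3(BJ)/def2-TZVP, 17.9 kcal/mol at ωB97X-D/def2-TZVP and 17.7 kcal/mol at ωB97M-V/def2-TZVP. The blind forecast of 24.0 kcal/mol for the barrier in electronic energy with zero-point energy above the minimum at the reactant end of the path at ωB97M-V/def2-TZVP//B3LYP-D3(BJ)/def2-SVP in the gas phase turned out 6.3 kcal/mol too high.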